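`c1cccc(-c2nc3ccccc3c(Nc3ccc(cc3)[C:6]([n+:5]3[n:10]c([s:1][c:4]3-[c:11]3[cH:3]c([N+](=O)[O-])cc[c:2]3[Cl:8])[S-])=[O:9])n2)c1`

We begin at C4-C11, the moving bond, which joins a five-membered ring to a six-membered ring. The five-membered ring holds S1, N5 and N10, and the carbon between S1 and N10 carries an anionic sulfur. The six-membered ring carries chlorine at C2 and a nitro group on the carbon next to C3. On N5 sits C6, which bears O9 and a benzene ring, and that ring leads through an amino link to a fused ring system with a phenyl group.

`c1cccc(-c2nc3ccccc3c(Nc3ccc(cc3)[C:6]([n+:5]3[n:10]c([s:1][c:4]3-[c:11]3[cH:3]c([N+](=O)[O-])cc[c:2]3[Cl:8])[S-])=[O:9])n2)c1`

The step is the passage of two linked aromatic rings through one plane. Next to the axis, N5 bears an acyl carbon, S1 is bare, C2 bears a chlorine and C3 bears a hydrogen. Going through the plane brings N5 past C3 and S1 past C2. OrbMol v2 (a neural network potential) provided both geometries and energies.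

The forecaster studied the drawing alone and reasoned that this passage was the gentler way round, since it spared the worst pairing, chlorine against the acyl group. Both edges still looked crowded, with chlorine tight against the large sulfur and the acyl carbon pressing on H3. Several things seemed likely to soften the cost: the outward splay of the exocyclic angles of a five-membered ring, the acyl group swinging out of the ring plane, and some bending at the central bond. Conjugation between an electron-poor arene and a cationic ring was judged a minor help, as was a weak attraction between sulfur and chlorine. At the start, the forecaster pictured the rings strongly twisted but short of perpendicular, forced apart by the acyl group and the chlorine. The barrier was put at a moderate value, above that of a biaryl with a single ortho substituent and well below that of a locked one.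

We now hold the forecast against the calculation, geometry first. The twist of one ring against the other goes from about 65° at the start to 2° at the saddle and to about 60° at the end. For the twist at the start the guess, 65°, equals what was computed. Next come the contacts. On the edge where N5 faces C3, the closest contact at the saddle point is C6···H3 at 2.14 Å. Where S1 passes C2, S1···Cl8 closes to 2.98 Å at the saddle point. The group joined through C6-N5 turns as well. Then we read the framework. C4-C11 runs from 1.47 Å at the start to 1.48 Å at the transition state and to 1.47 Å at the end. The angle C4-C11-C2 passes from 122° through 124° at the saddle point to 123°. The torsion N5-C4-C11-C2 is -176° at the saddle.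

Energies come next on the board. The measure is gas-phase electronic energy, from the starting minimum, except where stated. The path passes through a saddle point 7.2 kcal/mol above the start in electronic energy and carries a free energy barrier of 8.1 kcal/mol at 298 K (low modes treated after Grimme). The path began from one starting conformer. End minus start comes to 0.5 kcal/mol in electronic energy, and the two count as level. In free energy at 298 K the end lies at 0.3 kcal/mol against the start. The potential approximates ωB97M-V with def2-TZVPD. For the barrier in electronic energy the forecast was 9.0 kcal/mol, 1.8 kcal/mol too high. Only this passage was computed, not the one that brings N5 past C2.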